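Which bonds are made and broken in `C[C:7]#[N+:2][O-:8].COC[C:6]#[N:3]>>COC[c:6]1[o:8][n:2][c:7](C)[n:3]1`, and what barrier does this step have? As drawn, from left to right, this step is a 1,3-dipolar cycloaddition of a nitrile oxide to a nitrile. C7-N3 and O8-C6 have to be made and no bond breaks outright, while the triple bonds C7-N2 and N3-C6 each drop to a double bond. The nitrile oxide `C[C:7]#[N+:2][O-:8]` carries a methyl group on C7 and a negatively charged O8 on the positively charged N2. The nitrile `COC[C:6]#[N:3]` carries a methoxymethyl group on C6. The new bonds close a five-membered ring of O8, N2, C7, N3 and C6 that holds no formal charge, in which C7 now bears the methyl group between N2 and N3, and C6 the methoxymethyl group between N3 and O8. The geometries come from B3LYP-D3(BJ)/def2-SVP; the barriers, electronic energies in the gas phase, count from the separated molecules. This step's barrier is 14.3 kcal/mol at M06-2X/def2-TZVP and 11.2 kcal/mol at ωB97M-V/def2-TZVP: it moves by -3.1 kcal/mol. Among the 66 steps of its class computed alike the median move is -2.9 kcal/mol; between -3.3 kcal/mol and -2.3 kcal/mol lie eight of ten: this step lies inside that span. For a next step computed alike expect the barrier at ωB97M-V/def2-TZVP within 0.6 kcal/mol of its barrier at M06-2X/def2-TZVP plus the class's median: of the steps counted, eight of ten or more bear that out. With nothing added this step's barriers at M06-2X/def2-TZVP and at ωB97M-V/def2-TZVP lie 3.1 kcal/mol apart; with the median added the sum reads 11.4 kcal/mol and misses by 0.2 kcal/mol: within the allowance. This step belongs to the 66 steps counted.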